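Reading `c1coc([C:4]#[CH:1])c1.C[S:9][OH:5]>>C[S@@:9]([C:4](c1ccco1)=[CH2:1])=[O:5]`, the bonds to be made are C1-H5 and C4-S9, and the bond to be broken is O5-H5. As drawn, from left to right, this step is a syn addition of a sulfenic acid to an alkyne over five centres, giving the vinyl sulfoxide. The alkyne partner is a furan, a five-membered ring with one oxygen, and an ethynyl group stands on the ring carbon next to that oxygen. C4 is the inner alkyne carbon, bonded to that ring carbon, and C1 is the terminal one, carrying a single hydrogen. The other partner is methanesulfenic acid: S9 holds a methyl group and O5, and O5 holds H5. On the product side H5 has passed from O5 to C1, and C1 is a methylene end with two hydrogens. C4 carries the furan ring, C1 and S9, with no hydrogen of its own. C1-C4 is a triple bond in the alkyne and a double bond in the product. S9 is a sulfoxide sulfur with three substituents: the methyl group, C4 and O5. O5 bears no hydrogen, and the sulfur-oxygen bond is drawn double, where the acid has it single. The drawing gives the sulfur one fixed configuration. By reaction energy is meant the difference between the separate, relaxed molecules of the two sides; all energies are electronic energies in the gas phase; the two levels differ in how the energy is computed, not in the structures: the geometries are those of B3LYP-D3(BJ)/def2-SVP. From B3LYP-D3(BJ)/def2-SVP to B3LYP-D3(BJ)/def2-TZVP this step's reaction energy goes from -28.3 kcal/mol to -34.4 kcal/mol; that is a shift of -6.1 kcal/mol. For this class (339 counted steps), the median shift is -6.0 kcal/mol, with eight of ten between -6.6 kcal/mol and -4.5 kcal/mol; this step, one of those counted, lies inside that span. Given a further step of the class, take 6.0 kcal/mol off the value at B3LYP-D3(BJ)/def2-SVP, and the result estimates that step's reaction energy at B3LYP-D3(BJ)/def2-TZVP, give or take 1.5 kcal/mol, that span's farthest reach from its median; such a margin covers the move from one level to the other and says nothing of the error left at the second. This step by the rule: -28.3 kcal/mol less 6.0 kcal/mol comes to -34.3 kcal/mol, where B3LYP-D3(BJ)/def2-TZVP gives -34.4 kcal/mol; the difference, 0.1 kcal/mol, is inside the margin; taken over unchanged, the value at B3LYP-D3(BJ)/def2-SVP would lie 6.1 kcal/mol from the one at B3LYP-D3(BJ)/def2-TZVP.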